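The reaction as drawn, `[H]/N=[C:8](/N)[N:3](C)/[N:5]=[CH:1]/C>>[H]/N=[C:8](N)\[N+:5](=[CH:1]/C)[N-:3]C`, places three nitrogen atoms on C8 and a methyl group on N3. This step is classed by the bonds that change in it: a carbon-nitrogen bond forms and a carbon-nitrogen bond breaks; the other members are steps that start from one molecule, taken from two public data sets and computed anew, that share this pattern. The sorting looks at the changing bonds and at which of them share an atom, at nothing beyond in the molecule; the members hold up to 9 non-hydrogen atoms. The reactant is an open-chain molecule of eight non-hydrogen atoms, built around a nitrogen-nitrogen single bond, and it carries no formal charge. At one end of that bond stands N3, which also holds the methyl group and C8. C8 is the central carbon of a guanidine unit: it has a double bond to an imine nitrogen that bears one hydrogen, a single bond to an amino group, and a single bond to N3. At the other end of the nitrogen-nitrogen bond stands N5, joined by a double bond to C1, and C1 carries one hydrogen and a methyl group. C8 and N5 share the neighbour N3, so the bond that forms joins two atoms separated by one atom of the chain. The carbon-nitrogen bond N3-C8 breaks and the new bond C8-N5 forms. The product is an azomethine imine: N5 now bears C8, N3 and C1 and has a formal positive charge, while N3 now bears N5 and the methyl group and has a formal negative charge. The two barriers are taken from the minimum at the reactant end of the path; one level serves throughout, B3LYP-D3(BJ)/def2-SVP, for geometries and harmonic frequencies too; free energies are for an ideal gas at 1 atm, 298.15 K; in this class one molecule passes through the saddle point. Three terms lead from the electronic barrier to the free energy of activation: zero-point energy, thermal enthalpy, and minus the temperature times the entropy, each as a change. This step's barrier is 68.8 kcal/mol in electronic energy and 66.0 kcal/mol in free energy: a correction of -2.8 kcal/mol. 49 steps counted for the class: a median correction of -1.8 kcal/mol, four in five between -3.2 kcal/mol and -1.0 kcal/mol; this step's correction lies inside that range. The rule to carry over: electronic barrier less 1.8 kcal/mol gives the barrier in free energy, within 1.4 kcal/mol for at least four in five counted steps. For this step the median correction gives 67.0 kcal/mol, the computed barrier 66.0 kcal/mol: a gap of 1.0 kcal/mol, inside the margin.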